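Student: When the diazene hands its two hydrogens to the enediamine, where along the path does the barrier sit, and do the hydrogens go one by one?

Let us begin with what is drawn. The hydrogen source is `[H]/[N:6]=[N:1]\[H]`: two nitrogens, N1 and N6, joined by a double bond, each carrying one hydrogen, H1 on N1 and H6 on N6, both on the same side. The partner is `N/[CH:4]=[CH:5]\N`: a carbon-carbon double bond between C4 and C5, and each of these carbons bears one amino group and one hydrogen of its own. The products are `[N:6]#[N:1]` and `N[CH2:4][CH2:5]N`. Reading one side against the other gives the list of changes. N1-H1 breaks and N6-H6 breaks. C4-H1 forms and C5-H6 forms. C5-C4 drops to a single bond, while the two nitrogens end with a triple bond between them. The six reacting atoms N1, H1, C4, C5, H6 and N6 make up a ring at the transition state.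

What would one expect from the structures alone? The forecaster reasoned that the two alkene carbons are equivalent, each with one amino group, and that the two nitrogen-hydrogen bonds of the diazene are equivalent too. With no difference between the two ends, it expected both hydrogens to move in step, and it expected a single stage with no intermediate. For the barrier, the forecaster thought the amino groups should help the cyclic transition state somewhat, since the hydrogens would arrive with partial positive character. For the position, the forecaster argued that the strong pull of the dinitrogen product should keep the transition state from being late. It also reasoned that the nitrogen-hydrogen bonds would have to stretch substantially first, so its guess was a central position.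

Now we walk along the path. Two conventions come before any number: unless something else is named, an energy here is an electronic energy at B3LYP-D3(BJ)/def2-SVP in the gas phase, and a barrier is counted from the complex of the two partners, and bond orders are Wiberg bond orders in the IAO basis.

Look at the four bonds to H1 and H6 on the reactant side of the stretch: at 25% of the stretch of the path in which the bonds change the electronic energy at B3LYP-D3(BJ)/def2-SVP in the gas phase is 6.4 kcal/mol above the complex of the two partners, with C5-H6 at 1.82 Å (bond order 0.10), C4-H1 at 1.76 Å (0.13), N6-H6 at 1.07 Å (0.81), N1-H1 at 1.09 Å (0.78).

The next thing to ask is how high the top is. The calculation gives a 9.1 kcal/mol barrier in electronic energy above the complex of the two partners at B3LYP-D3(BJ)/def2-SVP in the gas phase. Beside it, on the same geometry, stands a 15.4 kcal/mol barrier in electronic energy above the complex of the two partners at ωB97M-V/def2-TZVP//B3LYP-D3(BJ)/def2-SVP in the gas phase. On the height: the blind forecast of 22.0 kcal/mol for the barrier in electronic energy above the complex of the two partners at B3LYP-D3(BJ)/def2-SVP in the gas phase came out 12.9 kcal/mol too high.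

Where on the stretch is that top? The calculation finds that the transition state comes at 43% of the stretch of the path in which the bonds change. On the position: the blind forecast that the transition state would be central does not hold: judged by how far the bond changes have come, the transition state is early.

Now look at the same four bonds on the product side, and at the energy there: at 75% of the stretch of the path in which the bonds change the electronic energy at B3LYP-D3(BJ)/def2-SVP in the gas phase is -32.0 kcal/mol above the complex of the two partners, with C5-H6 at 1.11 Å (bond order 0.83), C4-H1 at 1.09 Å (0.85), N6-H6 at 1.66 Å (0.11), N1-H1 at 1.67 Å (0.10).

That leaves your question about the sequence of the two nitrogen-hydrogen bonds. On the sequence: the blind forecast that the two bonds would change together along the path holds: along the path N1-H1 and N6-H6 change together. On the shape of the path: the forecast that the path would run in one stage holds: the path runs in one stage.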